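`C1CC(CCC1)[C@@H](C([NH:2][CH:1]1[CH2:3][CH2:7][C:8]([F:9])([F:6])[CH2:4][CH2:5]1)=O)n1c(nc2c1cccc2)-c1ccc(cc1)Cl`

Start with the ring C1-C3-C7-C8-C4-C5, the saturated carbon ring that holds the amide nitrogen N2 on C1 and both fluorines, F6 and F9, on C8. Here is the whole molecule: `C1CC(CCC1)[C@@H](C([NH:2][CH:1]1[CH2:3][CH2:7][C:8]([F:9])([F:6])[CH2:4][CH2:5]1)=O)n1c(nc2c1cccc2)-c1ccc(cc1)Cl`

C1 and C8 sit across the ring from each other. Beyond N2 the amide leads to a carbon bearing a cyclohexyl group and a benzimidazole nitrogen, and the benzimidazole carries a chlorophenyl group. A student asks: what does this ring do, and what does it cost? The step is a cyclohexane ring moving out of its chair. In the chair, N2 on C1 is axial, F9 on C8 is equatorial and F6 on C8 is axial. The origin of coordinates and energies is a neural network potential named OrbMol v2. A chair with an axial group need not be the lower of the ring's two chairs.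

The forecaster, shown only the drawing and the motion, began from the view that this was the less favourable chair, with N2 gauche to the ring carbons and pressed against axial hydrogens on its side of the ring. Leaving that chair ought to release some of the strain, and the forecaster therefore placed both the barrier and the twist-boat below the values for plain cyclohexane. The fluorines at C8 seemed to help as well: their shorter bonds and a wider angle at the neighbouring carbons were thought to soften the torsions there (a mistaken premise, as it is the ring bonds to C8 that shorten and the ring angle at C8 itself that widens), and small axial F6 added little crowding, which ought to trim the cost at the top of the barrier. The forecaster also thought that a twist-boat might loosen the relation between N2 and a fluorine and give the amide hydrogen a faint attraction to fluorine, though this effect looked small. The large side chain beyond the amide could rotate away from trouble and perhaps keep some dispersion contact, and it was granted only a mild effect. The forecaster therefore settled on a barrier somewhat under that of the parent ring and a twist-boat sitting clearly above the start.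

Now the calculation. The two minima are a chair and a twist-boat. Barriers start from the starting form, as gas-phase electronic energy. The ring crosses a 9.1 kcal/mol barrier. The barrier is that of a single starting conformer. The second minimum sits 4.1 kcal/mol above the first. The calculation also gives 5.0 kcal/mol for the reverse step. To follow the ring itself, watch its pucker. The ring's puckering amplitude is 0.55 Å in the chair, 0.56 Å at the top of the barrier and 0.73 Å in the twist-boat. The potential was trained to match ωB97M-V/def2-TZVPD. Now hold the forecast against these figures. On the barrier the forecaster named 9.3 kcal/mol, which is 0.2 kcal/mol too high. The guess for end minus start, 4.0 kcal/mol, ended up 0.1 kcal/mol too low. Other ways out of this chair, and the other chair, were not computed.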